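The bonds that have to change are read off `C[C:9]1=[CH:8][C:7](=O)[C@@H:1]1C1OCCO1>>C/[C:9]([CH:8]=[C:7]=O)=[CH:1]/C1OCCO1`. As drawn, from left to right, this step is an electrocyclic ring opening of a cyclobutenone to a vinylketene. C7-C1 breaks, C7-C8 rises to a double bond, C9-C1 rises to a double bond, and C8-C9 drops to a single bond.

The reactant is built on a carbocycle of four ring atoms, with one ring double bond and one ketone group. By label, the ring runs from C1 to C7, C8 and C9 and back to C1. C7 carries the carbonyl oxygen and is joined to C1 and to C8 by single bonds. C8 carries one hydrogen and is double-bonded to C9. C9 carries the methyl group and is joined to C1 by a single bond. C1 is the stereocentre of the molecule: it bears one hydrogen and, outside the four-atom ring, the acetal carbon of a dioxolane ring, whose two oxygens are tied together by a two-carbon bridge. The dioxolane ring and the methyl group stay as drawn on both sides of the arrow.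

In the product the carbocycle has opened to a chain. The new ketene unit has C7 double-bonded to both the oxygen and C8, and C8 keeps its hydrogen. C1 now bears its hydrogen and the dioxolane ring on the new double bond to C9. That double bond is drawn with the methyl group on C9 and the dioxolane ring on C1 trans to each other.

Both barriers are electronic energies in the gas phase, counted from the reactant at its lowest located minimum, on geometries from B3LYP-D3(BJ)/def2-SVP. This step's barrier reads 29.6 kcal/mol at B3LYP-D3(BJ)/def2-SVP and 27.7 kcal/mol at B3LYP-D3(BJ)/def2-TZVP, a move by -1.9 kcal/mol. That move has a median of -1.3 kcal/mol in its class (578 steps computed alike) and runs from -2.1 kcal/mol to -0.7 kcal/mol in eight of ten: this step lies inside that span. Add the class's median to a barrier at B3LYP-D3(BJ)/def2-SVP: in eight of ten or more of these steps the sum lay within 0.8 kcal/mol of the barrier at B3LYP-D3(BJ)/def2-TZVP; on a next step of the class allow for as much. This step's own sum, 28.3 kcal/mol, misses its barrier at B3LYP-D3(BJ)/def2-TZVP by 0.6 kcal/mol: within the allowance.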